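Given the drawn reaction `C1(CCC[C@]2(C)CCC([C:9]#[CH:8])=CC[C@@]12C)=C.C1CCC([N:7]=[N+:2]=[N-:1])CC1>>C1CCCCC1[n:7]1[cH:8][c:9]([n:1][n:2]1)C1CC[C@]2(C)[C@@](C(CCC2)=C)(C)CC=1`, how high is the barrier and how long are the forming bonds at the saddle point?

The substrate carries a terminal alkyne: C8 bears hydrogen, and C9 is bonded to a ring carbon of a carbon-carbon double bond. The cyclohexyl azide is a chain of three nitrogens, N7, N2 and N1, with the cyclohexyl group on N7. In the product, C8-N7 and C9-N1 are new bonds, and C8, C9, N7, N2 and N1 make up the triazole ring. Read left to right, the step is a cycloaddition of an azide to a terminal alkyne that gives the 1,4-triazole.

The forecaster was given the structures, the bonds that change, the method and the questions, and no number. The forecaster reasoned that the large ring framework would stay remote from the reacting atoms. It reasoned that the exocyclic alkene would play no part. The step should therefore behave much like a simple alkyl azide adding to a conjugated alkyne. The forecaster expected the ring alkene on C9 to lower the barrier slightly through conjugation. It judged that the cyclohexyl group would add only slight contact at N7. The main cost should be bending the azide and the alkyne before the new ring exists. The weak attraction between the partners should be partly lost, and that loss should add to the barrier. For the forming bonds, the forecaster expected C9-N1 to be slightly the shorter, because the terminal nitrogen should close readily onto C9. It expected C8-N7 to be slightly longer, because N7 would be the substituted nitrogen.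

Now to the calculation. Both geometries and energies rest on OrbMol v2, which is a neural network potential. The potential was fitted to ωB97M-V/def2-TZVPD. Geometries and energies both carry a correction from a small network taught on related steps at the potential's target DFT level. The zero is the complex of both partners, with gas-phase electronic energy.

The computation shows an activation barrier of 25.3 kcal/mol. The blind guess of 22.0 kcal/mol for the barrier turned out 3.3 kcal/mol too low. The step as a whole carries an energy of reaction of -67.4 kcal/mol from the first minimum to the last. Only one starting arrangement and conformer of the partners was followed.

Next comes the geometry of the reacting atoms. GFN2-xTB gave both the charges and the Wiberg bond orders. The forming bonds show a bond order of 0.28 for C8-N7 at the saddle and a bond order of 0.24 for C9-N1. The alkyne unit has a bond order of 2.53 for C8-C9. The azide chain has a bond order of 1.46 for N7-N2 and a bond order of 2.09 for N2-N1.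

The finished triazole ring has C8-N7 of length 1.35 Å at the path's end and C9-N1 at 1.36 Å at the product end. For the bond to the terminal carbon, the computed structure shows C8-N7 at 2.08 Å in the transition structure. The forecast of 2.14 Å for C8-N7 lay 0.06 Å too long. The bond to the ring-bearing carbon appears as C9-N1 at 2.21 Å in the transition structure. The forecast of 2.07 Å for C9-N1 lay 0.14 Å too short.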